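`c1ccc([N-:9][N+:2]#[CH:6])cc1.COC(=O)OC[C:4]#[CH:5]`

The nitrile imine partner carries its phenyl ring on N9. N9 bears the formal negative charge, N2 bears the formal positive charge and is triply bonded to C6, and C6 holds one hydrogen. In the alkyne partner, C5 is the terminal carbon with its hydrogen, while C4 bears a methylene group that leads through oxygen to the methyl carbonate group. The reaction as drawn is `c1ccc([N-:9][N+:2]#[CH:6])cc1.COC(=O)OC[C:4]#[CH:5]>>COC(=O)OC[c:4]1[cH:6][n:2][n:9](-c2ccccc2)[cH:5]1`.

The step drawn here, read from left to right, is a 1,3-dipolar cycloaddition of a nitrile imine to an alkyne.

The two bonds that form are C6-C4 and N9-C5. C6 joins C4 and N9 joins C5, so a ring of five atoms closes in the product, with the phenyl ring on N9 and the methylene group on C4.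

The saddle point and the minima on both sides were optimised at B3LYP-D3(BJ)/def2-SVP in the gas phase. At that saddle point the reacting atoms form a ring of five atoms. Every other level named here is a single point on those geometries. How high is the barrier at the level of the geometry? How far does the number differ at each of the other levels?

Read every energy as electronic energy at B3LYP-D3(BJ)/def2-SVP in the gas phase unless the sentence names something else, and every barrier as measured from the separated molecules.

Take the shifts first, beginning with three levels that share a functional and differ in basis set. Set against B3LYP-D3(BJ)/def2-SVP, M06-2X/6-311+G(d,p)//B3LYP-D3(BJ)/def2-SVP raises the barrier, counted from the separated molecules, by 3.2 kcal/mol, both in electronic energy in the gas phase. For the second basis set, set against B3LYP-D3(BJ)/def2-SVP, M06-2X/6-31G(d)//B3LYP-D3(BJ)/def2-SVP raises the barrier, counted from the separated molecules, by 1.9 kcal/mol, both in electronic energy in the gas phase. For the third, set against B3LYP-D3(BJ)/def2-SVP, M06-2X/def2-TZVP//B3LYP-D3(BJ)/def2-SVP raises the barrier, counted from the separated molecules, by 5.0 kcal/mol, both in electronic energy in the gas phase.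

Two levels with other functionals remain. Set against B3LYP-D3(BJ)/def2-SVP, PBE0-D3(BJ)/def2-SVP//B3LYP-D3(BJ)/def2-SVP moves the barrier, counted from the separated molecules, by 0.3 kcal/mol, which counts as about the same, both in electronic energy in the gas phase. For the last of the levels, set against B3LYP-D3(BJ)/def2-SVP, ωB97M-V/def2-TZVP//B3LYP-D3(BJ)/def2-SVP raises the barrier, counted from the separated molecules, by 3.3 kcal/mol, both in electronic energy in the gas phase.

Now the barriers themselves, in the same order of levels. The calculation gives the step a barrier of 4.2 kcal/mol in electronic energy above the separated molecules at B3LYP-D3(BJ)/def2-SVP in the gas phase. The three levels that share a functional begin with a barrier of 7.4 kcal/mol in electronic energy above the separated molecules at M06-2X/6-311+G(d,p)//B3LYP-D3(BJ)/def2-SVP in the gas phase. Next stands a barrier of 6.1 kcal/mol in electronic energy above the separated molecules at M06-2X/6-31G(d)//B3LYP-D3(BJ)/def2-SVP in the gas phase. The third of them has a barrier of 9.2 kcal/mol in electronic energy above the separated molecules at M06-2X/def2-TZVP//B3LYP-D3(BJ)/def2-SVP in the gas phase. Of the remaining two, one gives a barrier of 3.9 kcal/mol in electronic energy above the separated molecules at PBE0-D3(BJ)/def2-SVP//B3LYP-D3(BJ)/def2-SVP in the gas phase. The other gives a barrier of 7.5 kcal/mol in electronic energy above the separated molecules at ωB97M-V/def2-TZVP//B3LYP-D3(BJ)/def2-SVP in the gas phase.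

What separates the two sides of the step, from the alkyne and the nitrile imine to the finished ring? At the level of the geometry, the calculation has a reaction energy of -112.1 kcal/mol in electronic energy between the separate, relaxed molecules of the two sides at B3LYP-D3(BJ)/def2-SVP in the gas phase. The three levels that share a functional then give a reaction energy of -111.9 kcal/mol in electronic energy between the separate, relaxed molecules of the two sides at M06-2X/6-311+G(d,p)//B3LYP-D3(BJ)/def2-SVP in the gas phase, and a reaction energy of -118.2 kcal/mol in electronic energy between the separate, relaxed molecules of the two sides at M06-2X/6-31G(d)//B3LYP-D3(BJ)/def2-SVP in the gas phase. The third of them has a reaction energy of -109.8 kcal/mol in electronic energy between the separate, relaxed molecules of the two sides at M06-2X/def2-TZVP//B3LYP-D3(BJ)/def2-SVP in the gas phase. The remaining two give a reaction energy of -122.8 kcal/mol in electronic energy between the separate, relaxed molecules of the two sides at PBE0-D3(BJ)/def2-SVP//B3LYP-D3(BJ)/def2-SVP in the gas phase, and a reaction energy of -113.8 kcal/mol in electronic energy between the separate, relaxed molecules of the two sides at ωB97M-V/def2-TZVP//B3LYP-D3(BJ)/def2-SVP in the gas phase.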